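Which bonds have to be made and broken in `C/[N:9]=[N+:8](\C)[N-:5]C(=O)C(F)(F)F.C1CC1[CH:4]=[CH2:3]>>C[N:9]1[N:8](C)[N:5](C(=O)C(F)(F)F)[C@@H:4](C2CC2)[CH2:3]1`?

As drawn, from left to right, this step is a 1,3-dipolar cycloaddition of an azimine to an alkene.

Two bonds form: N9-C3 and N5-C4. As drawn, no bond breaks. N9-N8 drops to a single bond, and C3-C4 drops to a single bond.

What is the first molecule on the left? `C/[N:9]=[N+:8](\C)[N-:5]C(=O)C(F)(F)F` is an open chain of three nitrogens. N9 stands at one end, doubly bonded to N8 and carrying a methyl group. N8 is the middle atom, with a methyl group of its own and the formal positive charge. N5 stands at the other end, with the formal negative charge and a trifluoroacetyl group, whose carbonyl carbon is joined directly to N5.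

What is its partner? `[CH2:3]=[CH:4]C1CC1` is an alkene with a cyclopropyl group on one carbon. C4 is the alkene carbon that bears the cyclopropyl group and one hydrogen. C3 is the methylene end, with two hydrogens.

What stands on the right? `C[N:9]1[CH2:3][C@H:4](C2CC2)[N:5](C(=O)C(F)(F)F)[N:8]1C` is a single neutral molecule, a saturated five-membered ring of three nitrogens and two carbons. Going round it, N9 is bonded to N8, N8 to N5, N5 to C4, C4 to C3, and C3 back to N9. N8 and N5 carry no formal charge here. N5 holds C4 alongside the trifluoroacetyl group, and N9 holds C3 alongside its methyl group. C4 is a stereocentre, drawn with a defined configuration, with N5, C3, the cyclopropyl group and one hydrogen around it.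

Reaction energies are differences between the separate, relaxed molecules of the two sides; one set of geometries, optimised at B3LYP-D3(BJ)/def2-SVP, serves both levels; the energies are electronic, in the gas phase. This step's reaction energy reads -45.6 kcal/mol at M06-2X/def2-TZVP and -47.6 kcal/mol at ωB97M-V/def2-TZVP: the reaction energy shifts by -2.0 kcal/mol. For this class (232 counted steps), the median shift is -2.1 kcal/mol, with eight of ten between -2.6 kcal/mol and -1.2 kcal/mol; among those counted, this step lies inside that span. On a further step of the class, its reaction energy at M06-2X/def2-TZVP less 2.1 kcal/mol stands for the one at ωB97M-V/def2-TZVP, with a margin of 0.9 kcal/mol, that span's farthest reach from its median; that margin is on the change of level alone. On this step: -45.6 kcal/mol less 2.1 kcal/mol gives -47.7 kcal/mol, where ωB97M-V/def2-TZVP gives -47.6 kcal/mol, 0.1 kcal/mol away, inside the margin.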